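In `[N-:6]=[N+:9]=[O:7].CC(C)[C:8]#[C:5]C>>CC(C)[c:8]1[n:6][n:9][o:7][c:5]1C`, an isopropyl group sits on C8 and a methyl group on C5, and these two carbons are the ends of the triple bond of an internal alkyne, with no hydrogen on either. The other molecule is nitrous oxide, a chain of three atoms: N6 at one end with a formal negative charge, N9 in the middle with a formal positive charge, and O7 at the other end, joined to N9 by a double bond. The two ends of this chain add across the alkyne: O7 attaches to C5 in the new bond O7-C5, and N6 attaches to C8 in the new bond N6-C8. Between the drawn structures, C5-C8 drops to a double bond and O7-N9 drops to a single bond. The product carries a new five-membered ring of C5, C8, N6, N9 and O7, with no formal charge on N6 or N9.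

The numbers of 39 reactions of our own computing, each, as drawn, a 1,3-dipolar cycloaddition of nitrous oxide to an alkyne, stand together on a card (a summary in numbers, counted over reactions of one class) of this reaction's class; all of them pair nitrous oxide with a disubstituted alkyne. All energies here are electronic, at ωB97M-V/def2-TZVP//B3LYP-D3(BJ)/def2-SVP in the gas phase, and a barrier is measured from the separated molecules. The card's median barrier is 29.0 kcal/mol, and eight of ten of its barriers lie between 27.3 kcal/mol and 30.2 kcal/mol. Estimating each member by the median of all the others gives a mean absolute error of 1.0 kcal/mol, and 95% of the members come out within two kcal/mol. Estimated from the other members alone, this reaction's barrier is 29.0 kcal/mol. For this reaction the calculation gives a barrier of 28.2 kcal/mol. That lies inside the span of the card's middle eight tenths. Estimate and calculation lie 0.8 kcal/mol apart, the estimate too high; on the mean the card errs by 1.0 kcal/mol, so this miss is about as large. At the saddle point, for O7-C5 the card's middle eight tenths run from 2.12 Å to 2.22 Å, the card's estimate is 2.18 Å, the calculated length 2.19 Å; for N6-C8 the card's middle eight tenths run from 1.98 Å to 2.07 Å, the card's estimate is 2.04 Å, the calculated length 2.03 Å.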